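In `N#CC[C:5]1=[CH:7][CH2:8][CH2:4]1>>N#CC[C:5]([CH:7]=[CH2:8])=[CH2:4]`, the bond C8-C4 breaks. C8-C7 rises to a double bond, C5-C4 rises to a double bond, and C7-C5 drops to a single bond. As drawn, from left to right, this step is an electrocyclic ring opening of a cyclobutene. The reactant is a four-membered carbocycle whose ring runs from C5 to C7, on to C8, on to C4 and back to C5. Its one double bond lies between C5 and C7. C5 is the substituted ring carbon: beside its ring bonds to C7 and C4, it carries a cyanomethyl group, a methylene carbon joined to a cyano group. C7, the other end of the ring double bond, carries one hydrogen. C8 and C4 are both ring methylene carbons with two hydrogens each, and the bond between them stands opposite C5-C7 in the ring. The ring is unsymmetrical as drawn: C4 is bonded to the substituted alkene carbon, and C8 to the alkene carbon that bears hydrogen. The atoms of the cyanomethyl group carry no labels, and the group is drawn alike on both sides of the reaction, attached to C5. The molecule is neutral, with no formal charge on any atom, and all four reacting atoms are carbon. The product is an open-chain conjugated diene, with the four reacting carbons in an unbranched row from C4 through C5 and C7 to C8. Its two new double bonds end in methylene groups: C4 is now a methylene end on C5, and C8 a methylene end on C7. Barriers from the reactant at its lowest located minimum, in electronic energy, in the gas phase, on geometries optimised at B3LYP-D3(BJ)/def2-SVP. Between B3LYP/def2-SVP and B3LYP-D3(BJ)/def2-SVP this step's barrier moves by -0.8 kcal/mol: from 37.3 kcal/mol to 36.5 kcal/mol. Over 208 steps of the class, computed alike, that change has a median of -0.7 kcal/mol; its middle eight tenths run from -1.0 kcal/mol to +0.1 kcal/mol: this step lies inside that span. For a next step of this class computed alike: add the class's median to the barrier at B3LYP/def2-SVP and allow for 0.8 kcal/mol: so near the sum came to the barrier at B3LYP-D3(BJ)/def2-SVP in eight of ten or more of these steps. For this step the sum is 36.6 kcal/mol and the barrier at B3LYP-D3(BJ)/def2-SVP 36.5 kcal/mol: 0.1 kcal/mol apart, within the allowance.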